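Which way round does this alkyne add to the nitrone, and how high is the barrier each way?

Let us begin with what the drawings show, before any energy comes in. The nitrone is `c1ccc([N+:6](=[CH2:4])[O-:5])cc1`. Its C4 is a bare methylene end with two hydrogens, O5 is the other end and carries the negative formal charge, and N6 between them carries the positive formal charge and the phenyl group. The alkyne is `CC[C:2]#[CH:3]`. Its C2 bears the ethyl group and its C3 bears a hydrogen. The two ends of the triple bond differ by that group alone.

Each end of the triple bond can go to either end of the nitrone, and that gives two ways to close a ring. One way is `c1ccc([N+:6](=[CH2:4])[O-:5])cc1.CC[C:2]#[CH:3]>>CC[C:2]1=[CH:3][CH2:4][N:6](c2ccccc2)[O:5]1`: C4-C3 forms, O5-C2 forms, and the product is `CCC1=CCN(c2ccccc2)O1`, with the ethyl-bearing ring carbon bonded to oxygen. We call this the substituted carbon at oxygen path. The other way is `c1ccc([N+:6](=[CH2:4])[O-:5])cc1.CC[C:2]#[CH:3]>>CC[C:2]1=[CH:3][O:5][N:6](c2ccccc2)[CH2:4]1`: C4-C2 forms, O5-C3 forms, and the product is `CC[C:2]1=[CH:3][O:5][N:6](c2ccccc2)[CH2:4]1`, with the ethyl-bearing ring carbon bonded to the methylene carbon and C3 bonded to oxygen. We call this the substituted carbon at carbon path. Each product is a ring of five atoms. Two bonds form on each path, and on each C4-N6 drops to a single bond and C2-C3 drops to a double bond. The starting molecules are the same, so the two paths differ in which alkyne carbon meets which nitrone end.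

Now for what one would expect from the structures alone, as a forecaster reasoned it with no calculation in hand. The forecaster mistakenly reasoned that the filled frontier orbital of the nitrone would be concentrated on the carbon end, C4, when in a nitrone it is larger on the oxygen. The forecaster reasoned that the empty orbital of the alkyne would have its larger lobe on C3. On the forecaster's premises, matching the large lobes would then pair C4 with C3 and send O5 to C2. The forecaster argued that forming C4-C2 would put the ethyl group beside the methylene and the phenyl-bearing nitrogen. The forecaster expected that the substituted carbon at oxygen path would have the lower barrier. The forecaster reasoned that the gap would not be large because the ethyl group would be a weak electronic perturbation.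

One convention comes before the energies: energies are given in electronic energy at ωB97M-V/def2-TZVP//B3LYP-D3(BJ)/def2-SVP in the gas phase and a barrier is counted from the separated molecules, unless something else is named. On the pair of barriers, the blind forecast that the substituted carbon at oxygen path would have the lower barrier holds: the barrier in electronic energy above the separated molecules at ωB97M-V/def2-TZVP//B3LYP-D3(BJ)/def2-SVP in the gas phase on the substituted carbon at oxygen path, 9.8 kcal/mol, is lower than that on the substituted carbon at carbon path, 12.1 kcal/mol. The blind forecast of 2.5 kcal/mol for the gap by which the substituted carbon at oxygen path would lie below the other, both barriers taken in electronic energy above the separated molecules at ωB97M-V/def2-TZVP//B3LYP-D3(BJ)/def2-SVP in the gas phase, came out 0.2 kcal/mol too large, which counts as a hit.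

Now let us walk each path to its saddle point. At each one the reacting atoms form a ring of five atoms, namely C2, C3, C4, N6 and O5. The optimised structures have lengths of 2.20 Å for C4-C3 and 2.24 Å for O5-C2 at the transition state of the substituted carbon at oxygen path, and beside them lengths of 2.19 Å for C4-C2 and 2.18 Å for O5-C3 at the transition state of the substituted carbon at carbon path.

To say how far the bonds have come, we need one definition: the bond orders are of Wiberg's kind, in the IAO basis, at B3LYP-D3(BJ)/def2-SVP. The transition state is early in both paths. Set side by side, the two paths are about the same in the mean share of their change in bond order that the two forming bonds have made and the synchronicity, all at the transition state.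

Here is the verdict on the two saddle points: the substituted carbon at oxygen path is favoured over the substituted carbon at carbon path, of the paths computed. In numbers, the barrier in electronic energy above the separated molecules at ωB97M-V/def2-TZVP//B3LYP-D3(BJ)/def2-SVP in the gas phase of the substituted carbon at carbon path lies 2.3 kcal/mol above that of the substituted carbon at oxygen path.

Next we can look at the two products, which differ in where the ethyl group stands on the ring. For them, the reaction energy in electronic energy between the separate, relaxed molecules of the two sides at ωB97M-V/def2-TZVP//B3LYP-D3(BJ)/def2-SVP in the gas phase on the substituted carbon at carbon path, -51.6 kcal/mol, is higher than that on the substituted carbon at oxygen path, -54.9 kcal/mol.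

One further comparison puts the two barriers beside each other once again: the barrier in electronic energy above the separated molecules at B3LYP-D3(BJ)/def2-SVP in the gas phase on the substituted carbon at carbon path, 6.9 kcal/mol, is higher than that on the substituted carbon at oxygen path, 4.8 kcal/mol.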